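The forecaster could see the structures, the level and the bonds that change; it could see no number of the calculation. On the left of the drawing stand the two reactants, and on the right stands the ring: `CC(C)/[CH:9]=[N+:4](/C)[CH2-:2].CO[C:7]#[CH:3]>>CO[C:7]1=[CH:3][C@@H:9](C(C)C)[N:4](C)[CH2:2]1`. The step drawn here, read from left to right, is a 1,3-dipolar cycloaddition of an azomethine ylide to an alkyne. Partner A is `[CH2-:2]/[N+:4](C)=[CH:9]\C(C)C`, which bears C2, N4 and C9, and partner B is `[CH:3]#[C:7]OC`, which bears C3 and C7. What can be read off the drawing? C9 carries the isopropyl group, C2 is a bare methylene end, and N4 stands between them with its methyl group. N4 bears a formal positive charge and C2 a formal negative one. C7 carries the methoxy group, and C3 carries a hydrogen. Two bonds form, C9-C3 and C2-C7, and a ring of five atoms closes. C9-N4 drops to a single bond, and C3 and C7 end up joined by a double bond in place of the triple bond.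

From there the forecaster had to reason without numbers. The forecaster reasoned that partner A was rich in electrons and that the methoxy group pushed electron density into the triple bond. It concluded that the two partners were poorly matched. The forecaster judged that this mismatch should show in the barrier, and it expected a transition state that was not tight. The forecaster argued that the methoxy group made C3 the nucleophilic end of partner B. It reasoned that the isopropyl group made C9 the more electrophilic end of partner A. C9-C3 should then be the shorter bond at the transition state, and C2-C7 should be the longer one. Both bonds should still be long there, and the transition state should sit early on the path.

Now the calculation, one question at a time. Is there one saddle point between the partners and the ring, or are there several? The path has a single stage, and its saddle point has a single imaginary frequency of 219i cm-1. How high does it stand? Unless something else is named, an energy here is an electronic energy at ωB97M-V/def2-TZVP on geometries from B3LYP-D3(BJ)/def2-SVP in the gas phase and a barrier is counted from the complex of the two partners. The partners face a barrier of 3.1 kcal/mol above the complex of the two partners, in electronic energy at ωB97M-V/def2-TZVP//B3LYP-D3(BJ)/def2-SVP in the gas phase. The blind forecast of 11.0 kcal/mol for the barrier in electronic energy above the complex of the two partners at ωB97M-V/def2-TZVP//B3LYP-D3(BJ)/def2-SVP in the gas phase came out 7.9 kcal/mol too high. And the step as a whole? It comes to a reaction energy of -93.6 kcal/mol between the minima at the two ends of the path, in electronic energy at ωB97M-V/def2-TZVP//B3LYP-D3(BJ)/def2-SVP in the gas phase.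

What do the partners pay to take on their shapes at the saddle point? The electronic distortion energy of partner A at B3LYP-D3(BJ)/def2-SVP in the gas phase, 3.4 kcal/mol, is smaller than that of partner B, 5.9 kcal/mol. Against that cost the calculation sets an electronic interaction energy of -11.8 kcal/mol between the two distorted partners at the transition state at B3LYP-D3(BJ)/def2-SVP in the gas phase. How do the frontier orbitals of the partners stand to one another? The gap from the HOMO of partner B to the LUMO of partner A at B3LYP-D3(BJ)/def2-SVP, 6.7 eV, is larger than the gap from the HOMO of partner A to the LUMO of partner B at B3LYP-D3(BJ)/def2-SVP, 5.5 eV.

The next thing to pin down is the geometry, and a yardstick comes first. The finished ring has a C9-C3 distance of 1.51 Å at the product end of the path and a C2-C7 distance of 1.50 Å. The optimised saddle point has a C9-C3 distance of 2.77 Å at the transition state. The forecast of 2.22 Å for C9-C3 came out 0.55 Å too short. For the other new bond, the same structure has a C2-C7 distance of 2.45 Å. The forecast of 2.45 Å for C2-C7 came out exactly right, which counts as a hit. But the guess that C9-C3 would be the shorter of the two bonds at the transition state does not hold: it is the longer one. Which of the two bonds carries the motion across the saddle point? C9-C3 makes up 20% of the stretching of the two forming bonds in the imaginary mode, and C2-C7 makes up 80% of the stretching of the two forming bonds in the imaginary mode.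

Lengths alone leave two things open, the electrons and the bonding. The bond orders are of Wiberg's kind, in the IAO basis and the charges are IAO charges, at B3LYP-D3(BJ)/def2-SVP. How much charge has crossed between the partners? Partner A has given up 0.15 e of charge at the transition state, and partner B has taken up 0.15 e of charge at the transition state. How far have the new bonds come? The bond order of C9-C3 at the transition state, 0.14, and that of C2-C7, 0.18, are about the same. Measured against the product, C9-C3 has covered 12% of the way to its product bond order at the transition state, and C2-C7 has covered 16% of the way to its product bond order. On average the two forming bonds stand at 14% of their change in bond order. Concerning the position of the saddle point on the path, the blind forecast that the transition state would be early holds: the saddle point is early.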